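`Cl[C:9]1=[CH:1]C[CH:6]=[CH:5]1.C/[N:2]=[CH:8]/c1cc(F)cc(F)c1`

Chlorine sits on C9 of the five-membered ring, right beside the diene end C1. The other diene end, C6, carries a hydrogen, and a methylene group links C1 to C6 across the ring. On the imine, a methyl group stands on N2, and C8 bears a phenyl ring with two fluorines.

The reaction as drawn is `Cl[C:9]1=[CH:1]C[CH:6]=[CH:5]1.C/[N:2]=[CH:8]/c1cc(F)cc(F)c1>>C[N:2]1[C@H:6]2C[C@H:1]([C:9](Cl)=[CH:5]2)[C@H:8]1c1cc(F)cc(F)c1`.

What has to change? C1-C8 and C6-N2 form. C8-N2 drops to a single bond, C1-C9 drops to a single bond, C5-C6 drops to a single bond, and C9-C5 rises to a double bond. The reacting atoms make a ring of six atoms at the transition state, in the exo arrangement. As drawn, from left to right, this step is a hetero-Diels-Alder reaction of a diene with a heterodienophile.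

How hard should this be, judged from the structures alone? The forecaster reasoned that a neutral imine would be a sluggish partner because its carbon-nitrogen double bond would lack strong polarization. It thought the two fluorines would lower the acceptor orbital of the imine and help a little. The forecaster expected the chlorine to perturb the diene without much activating it. The forecaster reasoned that a ring diene would hold its ends close together and lower the geometric cost. It guessed a barrier from these points.

And how much should the step release? The forecaster reasoned that two sigma bonds would replace two pi bonds. It expected the carbon-nitrogen pi bond to make the step release less than an all-carbon version would, yet it still expected the product to lie below the reactants.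

How high is the saddle point, then? What follows is electronic energy at ωB97M-V/def2-TZVP on geometries from B3LYP-D3(BJ)/def2-SVP in the gas phase, with each barrier counted from the separated molecules, wherever nothing else is named. On that footing the step faces a 21.4 kcal/mol barrier above the separated molecules, in electronic energy at ωB97M-V/def2-TZVP//B3LYP-D3(BJ)/def2-SVP in the gas phase. The blind forecast of 23.0 kcal/mol for the barrier in electronic energy above the separated molecules at ωB97M-V/def2-TZVP//B3LYP-D3(BJ)/def2-SVP in the gas phase lies 1.6 kcal/mol over the calculated value and counts as a hit.

What becomes of this figure under other kinds of energy? Zero-point energy brings a 23.4 kcal/mol barrier above the separated molecules, in electronic energy with zero-point energy at ωB97M-V/def2-TZVP//B3LYP-D3(BJ)/def2-SVP in the gas phase. Enthalpy gives a 22.6 kcal/mol barrier above the separated molecules, in enthalpy at ωB97M-V/def2-TZVP//B3LYP-D3(BJ)/def2-SVP in the gas phase. Free energy gives a 37.2 kcal/mol barrier above the separated molecules, in free energy (harmonic, 1 atm) at ωB97M-V/def2-TZVP//B3LYP-D3(BJ)/def2-SVP in the gas phase.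

The treatment of low modes after Grimme gives each vibration an entropy between that of a harmonic oscillator and that of a free rotor, closer to the rotor the softer the vibration, while zero-point energy and enthalpy stay harmonic. That treatment yields a 38.1 kcal/mol barrier above the separated molecules, in free energy (low modes after Grimme, 1 atm) at ωB97M-V/def2-TZVP//B3LYP-D3(BJ)/def2-SVP in the gas phase. A change of standard state leaves a 35.3 kcal/mol barrier above the separated molecules, in free energy (harmonic, 1 M) at ωB97M-V/def2-TZVP//B3LYP-D3(BJ)/def2-SVP in the gas phase. Both changes at once give a 36.2 kcal/mol barrier above the separated molecules, in free energy (low modes after Grimme, 1 M) at ωB97M-V/def2-TZVP//B3LYP-D3(BJ)/def2-SVP in the gas phase.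

From where is all this counted? Each figure so far starts at the separated molecules. The complex of the two partners offers a second zero, and from it the calculation finds a 28.1 kcal/mol barrier above the complex of the two partners, in electronic energy at ωB97M-V/def2-TZVP//B3LYP-D3(BJ)/def2-SVP in the gas phase. The same zero also carries a 32.8 kcal/mol barrier above the complex of the two partners, in free energy (harmonic, 1 M) at ωB97M-V/def2-TZVP//B3LYP-D3(BJ)/def2-SVP in the gas phase.

Where does the step lead? The path has a reaction energy of -11.8 kcal/mol between the minima at the two ends of the path, in electronic energy at ωB97M-V/def2-TZVP//B3LYP-D3(BJ)/def2-SVP in the gas phase. The double-zeta geometry level has a reaction energy of -7.2 kcal/mol between the minima at the two ends of the path, in electronic energy at B3LYP-D3(BJ)/def2-SVP in the gas phase. The step has a reaction energy of -18.5 kcal/mol between the separate, relaxed molecules of the two sides, in electronic energy at ωB97M-V/def2-TZVP//B3LYP-D3(BJ)/def2-SVP in the gas phase. The blind forecast of -15.0 kcal/mol for the reaction energy in electronic energy between the separate, relaxed molecules of the two sides at ωB97M-V/def2-TZVP//B3LYP-D3(BJ)/def2-SVP in the gas phase lies 3.5 kcal/mol over the calculated value.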